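The reactant `CCC(=O)[C:5]1=[CH:2][C@@H:8](c2ccccc2)[N:1]=[N:3][CH2:7]1` is a six-membered ring with one carbon-carbon and one nitrogen-nitrogen double bond. N1 is bonded to C8, which carries a phenyl group and one hydrogen. N3 is bonded to C7, a methylene carbon. C7 is joined to C5, which bears a propanoyl group and is double-bonded to C2, and C2 is bonded in turn to C8. The step as drawn is `CCC(=O)[C:5]1=[CH:2][C@@H:8](c2ccccc2)[N:1]=[N:3][CH2:7]1>>CCC(=O)[C:5](/[CH:2]=[CH:8]/c1ccccc1)=[CH2:7].[N:1]#[N:3]`. As drawn, from left to right, this step is a retro-Diels-Alder loss of dinitrogen from a 3,6-dihydropyridazine to a diene.

Two bonds break, C8-N1 and C7-N3, and the two nitrogens leave as dinitrogen. N3-N1 rises to a triple bond. C8-C2 rises to a double bond, C5-C7 rises to a double bond, and C2-C5 drops to a single bond. In the diene `[CH2:7]=[C:5](/[CH:2]=[CH:8]/c1ccccc1)C(=O)CC`, the phenyl group stands on the terminal carbon C8, C7 is the methylene end at the other terminus, and the propanoyl group sits on the inner carbon C5.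

The saddle point and the minima on both sides were optimised at B3LYP-D3(BJ)/def2-SVP, and every other level in this account is a single point on those geometries. The level is B3LYP-D3(BJ)/def2-SVP in the gas phase and the energies are given in electronic energy, unless something else is named; a barrier is counted from the reactant at its lowest located minimum. How high is the barrier at the geometry's own level? What do the other levels give for the same structures? What becomes of the reaction energy, and how large is each shift in the barrier?

The climb to the saddle point comes out as a 5.2 kcal/mol barrier in electronic energy above the reactant at its lowest located minimum at B3LYP-D3(BJ)/def2-SVP in the gas phase. The opening single point on these structures gives a 2.6 kcal/mol barrier in electronic energy above the reactant at its lowest located minimum at B3LYP/6-31G(d)//B3LYP-D3(BJ)/def2-SVP in the gas phase. The second single point returns a 3.9 kcal/mol barrier in electronic energy above the reactant at its lowest located minimum at B3LYP-D3(BJ)/def2-TZVP//B3LYP-D3(BJ)/def2-SVP in the gas phase. Next in the series stands an 8.0 kcal/mol barrier in electronic energy above the reactant at its lowest located minimum at M06-2X/6-31G(d)//B3LYP-D3(BJ)/def2-SVP in the gas phase. The final single point comes to a 7.4 kcal/mol barrier in electronic energy above the reactant at its lowest located minimum at M06-2X/def2-TZVP//B3LYP-D3(BJ)/def2-SVP in the gas phase.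

Now the energy of the whole step, with the diene and dinitrogen on one side and the ring on the other. The geometry's own level assigns the loss of dinitrogen a -33.5 kcal/mol reaction energy in electronic energy between the separate, relaxed molecules of the two sides at B3LYP-D3(BJ)/def2-SVP in the gas phase. The single points then provide a -38.7 kcal/mol reaction energy in electronic energy between the separate, relaxed molecules of the two sides at B3LYP/6-31G(d)//B3LYP-D3(BJ)/def2-SVP in the gas phase and a -38.6 kcal/mol reaction energy in electronic energy between the separate, relaxed molecules of the two sides at B3LYP-D3(BJ)/def2-TZVP//B3LYP-D3(BJ)/def2-SVP in the gas phase. The series closes with a -33.1 kcal/mol reaction energy in electronic energy between the separate, relaxed molecules of the two sides at M06-2X/6-31G(d)//B3LYP-D3(BJ)/def2-SVP in the gas phase and a -38.8 kcal/mol reaction energy in electronic energy between the separate, relaxed molecules of the two sides at M06-2X/def2-TZVP//B3LYP-D3(BJ)/def2-SVP in the gas phase.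

What remains is the size and direction of each shift in the barrier, taken in the same order. For the opening single point, set against B3LYP-D3(BJ)/def2-SVP, B3LYP/6-31G(d)//B3LYP-D3(BJ)/def2-SVP lowers the barrier, counted from the reactant at its lowest located minimum, by 2.6 kcal/mol, both in electronic energy in the gas phase. In the second case, set against B3LYP-D3(BJ)/def2-SVP, B3LYP-D3(BJ)/def2-TZVP//B3LYP-D3(BJ)/def2-SVP lowers the barrier, counted from the reactant at its lowest located minimum, by 1.3 kcal/mol, both in electronic energy in the gas phase. In the third, set against B3LYP-D3(BJ)/def2-SVP, M06-2X/6-31G(d)//B3LYP-D3(BJ)/def2-SVP raises the barrier, counted from the reactant at its lowest located minimum, by 2.8 kcal/mol, both in electronic energy in the gas phase. And in the fourth, set against B3LYP-D3(BJ)/def2-SVP, M06-2X/def2-TZVP//B3LYP-D3(BJ)/def2-SVP raises the barrier, counted from the reactant at its lowest located minimum, by 2.2 kcal/mol, both in electronic energy in the gas phase.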